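How does the aryl group in this molecule get from oxygen to sulfur, and how high is the climb on the way?

Let us take it slowly and start at the reactant end of the path, where every bond is still as drawn on the left of the arrow: `CC(=O)c1ccc([C:2](=[S:6])[O:9][c:3]2ccccc2)cc1>>CC(=O)c1ccc([C:2]([S:6][c:3]2ccccc2)=[O:9])cc1`. Read the left side atom by atom. C2 carries S6 by a double bond and O9 by a single bond. O9 in turn is joined to C3, a carbon of an unsubstituted phenyl ring. C2 also stands on a second benzene ring, and that ring bears an acetyl group para to C2. Now read the right side the same way. The acetyl group and both rings are drawn unchanged. C2 now carries O9 by a double bond and S6 by a single bond, and S6 is joined to C3. Keep those four labelled atoms in mind: C2, S6, O9 and C3.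

The drawing therefore asks for this: C3-S6 forms, C3-O9 breaks, O9-C2 rises to a double bond and C2-S6 drops to a single bond. C2 keeps both of its neighbours, S6 and O9, and C3 is the atom that changes partner. The step drawn here, read from left to right, is a 1,3 shift of an aryl group from oxygen to sulfur in O-aryl thiono compounds.

We need two conventions for the walk along the path. Unless the sentence names something else, read every energy as electronic energy at B3LYP-D3(BJ)/def2-SVP in the gas phase and every barrier as measured from the minimum at the reactant end of the path. Also, by bond order is meant the Wiberg bond order in the IAO basis, by charge the IAO charge.

Now keep your eye on C3 and on its distances to S6 and O9. Once 1% of the stretch of the path in which the bonds change lies behind, the electronic energy at B3LYP-D3(BJ)/def2-SVP in the gas phase has come to 17.0 kcal/mol above the minimum at the reactant end of the path; C3-S6 measures 2.59 Å (bond order 0.06), C3-O9 measures 1.47 Å (0.90).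

The next thing to settle is the top of the climb. Where does the transition state lie? The transition state is reached at 49% of the stretch of the path in which the bonds change. And how high does it stand? The climb comes out as a barrier of 42.3 kcal/mol above the minimum at the reactant end of the path, in electronic energy at B3LYP-D3(BJ)/def2-SVP in the gas phase. Beside it stands a barrier of 43.7 kcal/mol above the minimum at the reactant end of the path, in electronic energy at ωB97M-V/def2-TZVP//B3LYP-D3(BJ)/def2-SVP in the gas phase.

What is the character of that point, judged by the two bonds at C3: early, central or late? At the transition state the two forming and breaking bonds stand, on average, at 54% of their change in bond order; under 40% counts as early and over 60% as late, so it is central; the per cent of the stretch measures something else, the place on the way. The path runs in one stage.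

Stay with C3 once more, now on the other side of the transition state, and look again at S6 and O9. Once 96% of the stretch of the path in which the bonds change lies behind, the electronic energy at B3LYP-D3(BJ)/def2-SVP in the gas phase has come to 16.6 kcal/mol above the minimum at the reactant end of the path; C3-S6 measures 1.98 Å (bond order 0.94), C3-O9 measures 2.27 Å (0.04). At 96% of that stretch the path is not yet at its end: the energy there lies 25.6 kcal/mol above the minimum at the product end of the path. The step as drawn carries a reaction energy of -9.0 kcal/mol between the minima at the two ends of the path, in electronic energy at B3LYP-D3(BJ)/def2-SVP in the gas phase.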